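Take the drawing, `O=C1c2c([c:10](-[c:4]3ccc(Cl)c[cH:7]3)[n:6](-[c:5]3[cH:1]ccc[c:3]3[Cl:8])[n:9]2)CCN1C1CCCC1`, and start at the far end, with the cyclopentyl ring on the lactam nitrogen. From that nitrogen the six-membered lactam ring runs one way through two methylene carbons and the other way through the carbonyl carbon, and it shares an edge with a five-membered pyrazole ring. Leave the shared edge and walk round the pyrazole: first C10, holding a benzene ring through C4, with a chlorine at the far point of that ring, opposite C4. Next comes N6, and one step further N9, which closes the pyrazole back to the carbon beside the carbonyl. Your one-line question was how the ring on N6 gets round, and the answer sits at the bond N6-C5, which ties a second benzene ring to the pyrazole. No bond forms or breaks: this is a rotation about the bond that joins two aromatic rings, through the plane. Next to the axis, C3 bears a chlorine, C1 bears a hydrogen, C10 bears an aryl ring and N9 is bare. Behind the coordinates and energies stands the neural network potential OrbMol v2.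

The drawing leaves these questions open. Which edge of the pyrazole meets which edge of the benzene ring when the two rings share one plane? How tight are the contacts on each edge? Does the axis stretch, and does the angle at C5 open? Does the other aryl ring stay still? What does the top cost?

Take the shape first. In the flat form C10 lines up with C1, and N9 with C3. In the starting form the twist of one ring against the other is about 75°, at the top of the barrier 0°, in the final form about 75°. The torsion C10-N6-C5-C3 measures 179° at the top of the barrier.

Now the two edges. Where C10 passes C1, C4···H1 closes to 2.20 Å at the top of the barrier. On the edge where N9 faces C3, the closest contact at the top of the barrier is N9···Cl8 at 2.81 Å. The potential was built to copy ωB97M-V with def2-TZVPD.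

Next, the frame around them. N6-C5 passes from 1.42 Å through 1.43 Å at the top of the barrier to 1.42 Å. In the starting form the angle N6-C5-C3 is 121°, at the top of the barrier 124°, in the final form 121°. A turn about C10-C4 comes with the motion.

Then the energies. The scale is gas-phase electronic energy, from the starting form. The passage costs a barrier of 12.2 kcal/mol. The barrier rests on one starting conformer. The end lies at 0.5 kcal/mol against the start, which counts as level. A second flat form, C10 beside C3, was left out.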